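What sits on and next to the reacting atoms in the step `C/[C:4](=[CH:2]\N)[C@@H:9](C)[CH:8]=O>>C[C@:4]1([CH:8]=O)[C@H:2](N)[C@H:9]1C`? C2 carries an amino group and one hydrogen, and a double bond joins it to C4. C4 carries a methyl group and a single bond to C9. C9 is a stereocentre with one hydrogen, a second methyl group and a formyl group, whose carbon is C8. That carbon bears the aldehyde oxygen and one hydrogen. The reactant is an open chain with an amino group on one end of its alkene and an aldehyde on the carbon next to the other end.

Its class: steps of two public data sets, computed anew, in which bonds between the same elements form, break and change their order in the same pattern.

Which bonds change, and between which atoms? Two bonds form, one breaks, and one double bond drops to a single bond. C9-C8 breaks, and the formyl group leaves the carbon that holds it in the reactant. C4-C8 forms, and that same group is now attached to the alkene carbon that carries the methyl group. C9-C2 forms, linking the two carbons that flank C4 in the reactant. C4-C2 drops to a single bond. C4 and C9 stay bonded to each other, and the carbon-oxygen double bond of the aldehyde is drawn on both sides. Reactant and product are isomers: no atom enters or leaves.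

What is new in the product, `C[C@@H:9]1[C@@H:2](N)[C@:4]1(C)[CH:8]=O`? It holds a ring of three carbons, C2, C4 and C9, and no carbon-carbon double bond. C4 now bears the methyl and formyl groups, C2 the amino group and one hydrogen, and C9 its methyl group and one hydrogen. All three ring carbons are drawn with a defined configuration.

What shape do the reacting atoms take on the way between these two structures? At the saddle point they form a ring of four atoms.

Counted from the minimum at the reactant end of the path: electronic energies, gas phase, geometries from B3LYP-D3(BJ)/def2-SVP throughout.

-0.2 kcal/mol: by so much this step's barrier moves from B3LYP/def2-SVP, 62.5 kcal/mol, to B3LYP-D3(BJ)/def2-SVP, 62.3 kcal/mol.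

Of its class 256 steps are computed alike: for them that move has a median of -0.5 kcal/mol, and eight of ten lie between -1.8 kcal/mol and +0.2 kcal/mol: this step lies inside that span.

A small median move, -0.5 kcal/mol: what counts on a next step of this class computed alike is the allowance, 1.3 kcal/mol around the barrier at B3LYP/def2-SVP with the median added: it held in eight of ten or more of these steps.

For this step too the sum came within the allowance: 62.0 kcal/mol, 0.3 kcal/mol from its barrier at B3LYP-D3(BJ)/def2-SVP; without the median added the miss is 0.2 kcal/mol; this step is itself among the 256 steps counted.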